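`Fc1ccc([C:7]#[N+:1][CH2-:6])cc1.C[C:9]#[C:8]C(F)(F)F>>C[C:9]1=[C:8](C(F)(F)F)[C:7](c2ccc(F)cc2)=[N:1][CH2:6]1`

`C[C:7]#[N+:1][CH2-:6].C[C:9]#[C:8]C(F)(F)F>>C[C:7]1=[N:1][CH2:6][C:9](C)=[C:8]1C(F)(F)F`

Read from left to right, both reactions drawn here are of one class: each is a 1,3-dipolar cycloaddition of a nitrile ylide to an alkyne.

The alkyne is the same in both reactions: a chain of four carbons whose triple bond joins C8 and C9, with a trifluoromethyl group on C8 and a methyl group on C9. Both ylides also share the same three-atom reacting unit. C6 is a methylene carbon with a formal negative charge, N1 carries a formal positive charge, and a triple bond links N1 to C7. Two bonds form in each reaction: C7-C8 and C6-C9. No bond breaks as drawn. C8-C9 goes from a triple bond to a double bond, and the nitrogen-carbon triple bond of the ylide becomes a double bond.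

The one group that differs is the substituent on C7. In the 4-fluorophenyl member, C7 bears a benzene ring with a fluorine atom para to the point of attachment. In the methyl member, C7 bears a methyl group. This substituent stands directly on a reacting atom. C7 is one end of the new bond C7-C8.

Each product is a neutral five-membered ring containing one nitrogen atom. The ring runs N1, C6, C9, C8, C7 and back to N1. C6 is its methylene carbon, C9 carries the methyl group, C8 carries the trifluoromethyl group, and C7 carries the substituent that varies.

The zero of both barriers is the separated molecules; each structure is the one optimised at B3LYP-D3(BJ)/def2-SVP, whatever the level of its energy; the kind of energy and the medium stay the same throughout: electronic energy, in the gas phase; no lower barrier is named where the two lie within 1.0 kcal/mol.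

For the 4-fluorophenyl member the barrier at M06-2X/def2-TZVP is 4.9 kcal/mol, for the methyl member it is 3.1 kcal/mol; between the two lies a gap of 1.8 kcal/mol, the methyl member being the lower.

At ωB97M-V/def2-TZVP one finds a barrier of 4.5 kcal/mol for the 4-fluorophenyl member and of 3.3 kcal/mol for the methyl member: the methyl member has the lower barrier, by 1.2 kcal/mol.

With the change of level the 4-fluorophenyl member's barrier moves by -0.4 kcal/mol and the methyl member's by +0.2 kcal/mol; taken as the methyl member's barrier less the 4-fluorophenyl member's, the gap is -1.8 kcal/mol at M06-2X/def2-TZVP and -1.2 kcal/mol at ωB97M-V/def2-TZVP, a move of 0.6 kcal/mol.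

Taking the counted pairs of the class together, 327 pairs of 302 reactions, a gap moves by 0.2 kcal/mol in the median where a barrier moves by 0.4 kcal/mol (sizes alone), and by 0.3 kcal/mol or less in eight pairs of ten; the order that is called at M06-2X/def2-TZVP, in 203 pairs, stands at ωB97M-V/def2-TZVP in 195, is turned round in none and is too close to call in 8; the class's count takes in this pair too.

When a further pair of the class is taken up, the gap at ωB97M-V/def2-TZVP is estimated as the gap at M06-2X/def2-TZVP, plus or minus 0.3 kcal/mol in eight cases of ten; a single barrier is another matter: its median move, 0.4 kcal/mol, is at least twice the gap's, 0.2 kcal/mol; these numbers leave aside how near either level comes to the truth.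

Worked on this pair: a move of 0.6 kcal/mol, beyond the allowance of 0.3 kcal/mol; the pair's order holds: the methyl member has the lower barrier at M06-2X/def2-TZVP and at ωB97M-V/def2-TZVP.

How often such an estimate holds was counted on some computed cases of the class; for further cases it may hold less often.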